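Which bonds have to be made and broken in `C[c:3]1[n:6][n:8][cH:11][n:1][n:10]1.c1ccc([C:5]#[CH:2])nc1>>C[C@:3]12[N:6]=[N:8][C@H:11]([N:1]=[N:10]1)[CH:2]=[C:5]2c1ccccn1`, and what does each partner become?

The step drawn here, read from left to right, is a Diels-Alder reaction of an azine with an alkyne.

Two bonds have to be made, C3-C5 and C11-C2, and the drawing marks none as broken outright. C3 and C11 belong to the azine `C[c:3]1[n:6][n:8][cH:11][n:1][n:10]1`, a six-membered ring of four nitrogens and two carbons, with C3, N6, N8, C11, N1 and N10 in turn around the ring. The two carbons stand opposite each other, with the nitrogen pair N6 and N8 on one side and the pair N1 and N10 on the other. C3 carries a methyl group and C11 a hydrogen.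

C5 and C2 are the two ends of the triple bond in the alkyne `[CH:2]#[C:5]c1ccccn1`, a pyridine ring with an ethynyl group on the ring carbon next to its nitrogen. C5 is the alkyne carbon joined to that pyridine ring. C2 is the terminal alkyne carbon and carries a hydrogen.

The product `C[C@:3]12[N:10]=[N:1][C@H:11]([CH:2]=[C:5]1c1ccccn1)[N:8]=[N:6]2` is a bicyclic molecule with C3 and C11 as its bridgeheads, joined by three bridges of two atoms each: N6 and N8, N10 and N1, C5 and C2. C3-N6, C3-N10, N8-C11 and N1-C11 each drop to a single bond. N6-N8 and N10-N1 each rise to a double bond. C5-C2 drops from a triple bond to a double bond.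

One set of geometries, optimised at B3LYP-D3(BJ)/def2-SVP, serves both levels; each reaction energy is taken between the separate, relaxed molecules of the two sides; the energies are electronic, in the gas phase.

This step's reaction energy is -37.9 kcal/mol at M06-2X/def2-TZVP and -40.7 kcal/mol at ωB97M-V/def2-TZVP: a shift of -2.8 kcal/mol.

For this class (182 counted steps), the shift has a median of -3.1 kcal/mol, eight of ten from -4.0 kcal/mol to -2.2 kcal/mol; this step, one of those counted, lies inside that span.

With a further step of this class in hand, the class's rule gives that step's reaction energy at ωB97M-V/def2-TZVP as the one at M06-2X/def2-TZVP less 3.1 kcal/mol, with a margin of 0.9 kcal/mol, as far as that span reaches from the median; the margin tells how well the one level can stand in for the other in this class, not how accurate either is.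

This step by the rule: -37.9 kcal/mol less 3.1 kcal/mol comes to -41.0 kcal/mol; the calculation at ωB97M-V/def2-TZVP has -40.7 kcal/mol; the two values lie 0.3 kcal/mol apart, inside the margin; if the 3.1 kcal/mol is left out, the gap comes to 2.8 kcal/mol.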